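`F/[CH:6]=[CH:7]/[CH:2]=[CH2:1].Fc1cc(F)cc([CH:5]=[O:9])c1`

The one position that varies in this case is C5, the carbonyl carbon of the aldehyde, and five groups are tried there: 3,5-difluorophenyl, dimethoxymethyl, oxazol-2-yl, 3-cyanophenyl and acetoxymethyl. The other partner stays the same throughout, the diene `C=C/C=C/F`. The 3,5-difluorophenyl member can stand as the drawn example: `F/[CH:6]=[CH:7]/[CH:2]=[CH2:1].Fc1cc(F)cc([CH:5]=[O:9])c1>>Fc1cc(F)cc([C@@H:5]2[C@@H:6](F)[CH:7]=[CH:2][CH2:1][O:9]2)c1`.

Reading the labels, every member forms the same two bonds, C6-C5 and C1-O9, and the product is a six-membered ring holding O9, C5, C6, C7, C2 and C1, with fluorine on C6 and the varied group on C5. At the transition state the reacting atoms form a ring of six atoms. As drawn, C5-O9 drops to a single bond, C6-C7 drops to a single bond, C2-C1 drops to a single bond and C7-C2 rises to a double bond.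

Whatever differs sits directly on C5: at one end of the new bond C6-C5, and bonded to O9, the atom that closes C1-O9. As drawn, the five fall into three kinds by the atom attached to C5. In 3,5-difluorophenyl and 3-cyanophenyl it is a carbon of a benzene ring. In oxazol-2-yl it is the carbon between the nitrogen and the oxygen of a five-membered ring. In dimethoxymethyl and acetoxymethyl it is a saturated carbon that bears oxygen, two oxygens in the former and one in the latter.

Two questions stay open. How high is the barrier for each group, and which other quantity changes from member to member along with it?

Unless something else is named, an energy here is an electronic energy at ωB97M-V/def2-TZVP on geometries from B3LYP-D3(BJ)/def2-SVP in the gas phase and a barrier is counted from the separated molecules. The members are compared by their exo transition states, and the endo ones are left out. The calculation ranks the groups in rising order of the barrier in electronic energy above the separated molecules at ωB97M-V/def2-TZVP//B3LYP-D3(BJ)/def2-SVP in the gas phase: the dimethoxymethyl member, 22.7 kcal/mol; the oxazol-2-yl member, 25.9 kcal/mol, and the acetoxymethyl member, 26.1 kcal/mol, and the 3,5-difluorophenyl member, 26.6 kcal/mol, and the 3-cyanophenyl member, 26.7 kcal/mol, about the same. Those five barriers cover a range of 4.0 kcal/mol between the lowest and the highest value of the barrier in electronic energy above the separated molecules at ωB97M-V/def2-TZVP//B3LYP-D3(BJ)/def2-SVP in the gas phase in the series.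

Does the reaction energy change along with the barrier? Here the members line up in rising order of the reaction energy in electronic energy between the separate, relaxed molecules of the two sides at ωB97M-V/def2-TZVP//B3LYP-D3(BJ)/def2-SVP in the gas phase: the dimethoxymethyl member, -29.2 kcal/mol, and the acetoxymethyl member, -28.9 kcal/mol, about the same; the oxazol-2-yl member, -27.8 kcal/mol; the 3-cyanophenyl member, -26.0 kcal/mol, and the 3,5-difluorophenyl member, -25.8 kcal/mol, about the same.

A further quantity is the state of the two new bonds at the saddle point. By bond order is meant the Wiberg bond order in the IAO basis, at B3LYP-D3(BJ)/def2-SVP. How long is C6-C5 there? In rising order of the length of C6-C5 at the transition state: the dimethoxymethyl member, 2.08 Å, and the acetoxymethyl member, 2.10 Å, about the same; the 3,5-difluorophenyl member, 2.14 Å, and the 3-cyanophenyl member, 2.14 Å, about the same; the oxazol-2-yl member, 2.21 Å. And C1-O9, the other new bond? In rising order of the length of C1-O9 at the transition state: the oxazol-2-yl member, 1.90 Å, and the 3,5-difluorophenyl member, 1.93 Å, and the 3-cyanophenyl member, 1.93 Å, about the same; the acetoxymethyl member, 2.01 Å, and the dimethoxymethyl member, 2.03 Å, about the same.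

A distance is one measure; the share of the change in bond order is another. How far has C1-O9 come by that measure? In rising order of the share of its change in bond order that C1-O9 has made at the transition state: the dimethoxymethyl member, 36%, and the acetoxymethyl member, 38%, about the same; the 3,5-difluorophenyl member, 44%, and the 3-cyanophenyl member, 44%, and the oxazol-2-yl member, 46%, about the same. For the other new bond, the calculation finds that C6-C5 has made 43% of its change in bond order at the transition state of the dimethoxymethyl member, while C6-C5 has made 37% of its change in bond order at the transition state of the oxazol-2-yl member. Among the two groups with a benzene ring, at the transition state of the 3-cyanophenyl member, C1-O9 and C6-C5 are about equally far along, and C1-O9 and C6-C5 are about equally far along at the transition state of the 3,5-difluorophenyl member.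

Where on the path do the saddle points stand? Of the two members with a saturated carbon on C5, the transition state of the dimethoxymethyl member is early, and the transition state of the acetoxymethyl member is central.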